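The reactant `C[C:8](=[O:5])[C@@H:7](c1ccncc1)[SiH:4](C)C` has its reacting atoms in one short chain. C7, a stereocentre as drawn, carries one hydrogen, a pyridine ring joined through the ring carbon opposite the ring nitrogen, the silicon Si4 and the carbonyl carbon C8. C8 carries a methyl group and the doubly bonded oxygen O5. Si4 carries two methyl groups and one hydrogen. The molecule is thus a ketone with a dimethylsilyl group and a pyridine ring on the same carbon next to the carbonyl group. The step as drawn is `C[C:8](=[O:5])[C@@H:7](c1ccncc1)[SiH:4](C)C>>C/[C:8]([O:5][SiH:4](C)C)=[CH:7]\c1ccncc1`. As drawn, from left to right, this step is a 1,3-shift of a silyl group from carbon to oxygen.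

Four bonds change, and they run along the chain Si4, C7, C8, O5. Si4-O5 forms. Si4-C7 breaks. C7-C8 rises to a double bond. C8-O5 drops to a single bond. The reactant and the product are isomers, both uncharged as drawn. The methyl group on C8, the pyridine ring and the hydrogen on C7 stay on their atoms, and the silicon keeps its hydrogen and its two methyl groups. The six-membered pyridine ring has no bond on the list of changes.

The product `C/[C:8](=[CH:7]\c1ccncc1)[O:5][SiH:4](C)C` is a silyl enol ether. New in it are the silicon-oxygen bond and the double bond between C7 and C8. O5 now bridges C8 and the silicon, and C7 is no longer a stereocentre. The new double bond is drawn with the methyl group on C8 and the pyridine ring on C7 on the same side.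

The geometries come from B3LYP-D3(BJ)/def2-SVP; the barriers, electronic energies in the gas phase, count from the reactant at its lowest located minimum. 30.1 kcal/mol at B3LYP-D3(BJ)/def2-SVP, 27.1 kcal/mol at ωB97M-V/def2-TZVP: this step's barrier moves by -3.0 kcal/mol between the two. The 83 steps of its class computed alike show -3.5 kcal/mol in the median for that change, eight of ten between -4.1 kcal/mol and -2.8 kcal/mol: this step lies inside that span. Add the class's median to a barrier at B3LYP-D3(BJ)/def2-SVP: in eight of ten or more of these steps the sum lay within 0.7 kcal/mol of the barrier at ωB97M-V/def2-TZVP; on a next step of the class allow for as much. On this step itself 30.1 kcal/mol with the median added gives 26.6 kcal/mol, 0.5 kcal/mol from the 27.1 kcal/mol at ωB97M-V/def2-TZVP: within that allowance; with nothing added the two barriers lie 3.0 kcal/mol apart; this step is one of the 83 steps counted.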